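`CC(=O)OCC[S:5]C.CC(=O)[CH2:8][Br:2]`

The question is what "the barrier" of the step below means, given that one saddle point can be quoted as several numbers.

S5 is a sulfide sulfur that carries a methyl group and a two-carbon chain ending at the oxygen of an ester group. C8 is a methylene carbon that bears Br2 and stands next to the carbonyl carbon of a ketone. The reaction as drawn is `CC(=O)OCC[S:5]C.CC(=O)[CH2:8][Br:2]>>CC(=O)OCC[S@@+:5](C)[CH2:8]C(C)=O.[Br-:2]`. As drawn, from left to right, this step is a bimolecular alkylation of a sulfide by an alkyl halide to a sulfonium salt. In this step the new bond S5-C8 forms and C8-Br2 breaks. Sulfur is neutral on the left and has a formal positive charge on the right, and bromine leaves as bromide with a formal negative charge. In the product S5 carries three different carbon groups, and the structure is drawn with a defined configuration there. Neither the ketone carbonyl nor the ester group stands among the bonds that change.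

How high is the saddle point? Does that height move with the kind of energy? Does it move with the point from which it is counted?

For the numbers, unless something else is named, an energy here is an electronic energy at ωB97M-V/def2-TZVP on geometries from B3LYP-D3(BJ)/ma-def2-SVP (with p functions on hydrogen) in a conductor-like polarizable continuum model of acetonitrile, and a barrier is counted from the separated molecules; the geometries were optimised in that medium too. The bare electronic energy comes out as a barrier in electronic energy above the separated molecules at ωB97M-V/def2-TZVP//B3LYP-D3(BJ)/ma-def2-SVP (with p functions on hydrogen) in a conductor-like polarizable continuum model of acetonitrile that comes to 15.0 kcal/mol. The zero-point energy comes in next, with a barrier in electronic energy with zero-point energy above the separated molecules at ωB97M-V/def2-TZVP//B3LYP-D3(BJ)/ma-def2-SVP (with p functions on hydrogen) in a conductor-like polarizable continuum model of acetonitrile that comes to 15.7 kcal/mol. Enthalpy is the following kind, with a barrier in enthalpy above the separated molecules at ωB97M-V/def2-TZVP//B3LYP-D3(BJ)/ma-def2-SVP (with p functions on hydrogen) in a conductor-like polarizable continuum model of acetonitrile that comes to 15.7 kcal/mol.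

The next kind is the one that enters the rate constant of transition-state theory: the reversible work of bringing the reactants to the transition state. The calculation places here a barrier in free energy (harmonic, 1 atm) above the separated molecules at ωB97M-V/def2-TZVP//B3LYP-D3(BJ)/ma-def2-SVP (with p functions on hydrogen) in a conductor-like polarizable continuum model of acetonitrile that comes to 29.1 kcal/mol. Seen as a shift, going from electronic energy to free energy (harmonic, 1 atm) at B3LYP-D3(BJ)/ma-def2-SVP (with p functions on hydrogen) in a conductor-like polarizable continuum model of acetonitrile raises the barrier, counted from the separated molecules, by 14.1 kcal/mol. The treatment of the low modes brings a barrier in free energy (low modes after Grimme, 1 atm) above the separated molecules at ωB97M-V/def2-TZVP//B3LYP-D3(BJ)/ma-def2-SVP (with p functions on hydrogen) in a conductor-like polarizable continuum model of acetonitrile that comes to 29.5 kcal/mol. The standard state is the remaining setting, and it brings a barrier in free energy (harmonic, 1 M) above the separated molecules at ωB97M-V/def2-TZVP//B3LYP-D3(BJ)/ma-def2-SVP (with p functions on hydrogen) in a conductor-like polarizable continuum model of acetonitrile that comes to 27.2 kcal/mol. With both settings in place, the saddle point stands at a barrier in free energy (low modes after Grimme, 1 M) above the separated molecules at ωB97M-V/def2-TZVP//B3LYP-D3(BJ)/ma-def2-SVP (with p functions on hydrogen) in a conductor-like polarizable continuum model of acetonitrile that comes to 27.6 kcal/mol.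

From where is the barrier counted? Two partners offer two zeros. From the complex, the calculation arrives at a barrier in electronic energy above the complex of the two partners at ωB97M-V/def2-TZVP//B3LYP-D3(BJ)/ma-def2-SVP (with p functions on hydrogen) in a conductor-like polarizable continuum model of acetonitrile that comes to 18.2 kcal/mol. In free energy, the same zero yields a barrier in free energy (harmonic, 1 M) above the complex of the two partners at ωB97M-V/def2-TZVP//B3LYP-D3(BJ)/ma-def2-SVP (with p functions on hydrogen) in a conductor-like polarizable continuum model of acetonitrile that comes to 20.3 kcal/mol. How far apart do the two zeros lie? Counted from the complex of the two partners the barrier in electronic energy at B3LYP-D3(BJ)/ma-def2-SVP (with p functions on hydrogen) in a conductor-like polarizable continuum model of acetonitrile is 4.2 kcal/mol higher than counted from the separated molecules. The depth of the complex is no sharp number here: in a double-zeta basis close partners borrow each other's basis functions, and that lowers both the complex and the transition state by a few kcal/mol against the separated molecules.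

Where does the step lead? The path shows a reaction energy of -4.6 kcal/mol in electronic energy between the minima at the two ends of the path at B3LYP-D3(BJ)/ma-def2-SVP (with p functions on hydrogen) in a conductor-like polarizable continuum model of acetonitrile. The step ends with a reaction energy of -4.9 kcal/mol in electronic energy between the minima at the two ends of the path at ωB97M-V/def2-TZVP//B3LYP-D3(BJ)/ma-def2-SVP (with p functions on hydrogen) in a conductor-like polarizable continuum model of acetonitrile.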